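The groups on the reacting atoms can be read straight off the drawing: `CC(=O)[N-:7]/[N+:1](C)=[N:6]/C.CO[C:5](C)=[CH2:4]>>CO[C@@:5]1(C)[N:6](C)[N:1](C)[N:7](C(C)=O)[CH2:4]1`. As drawn, from left to right, this step is a 1,3-dipolar cycloaddition of an azimine to an alkene.

The azimine `CC(=O)[N-:7]/[N+:1](C)=[N:6]/C` is an open chain of three nitrogens. N7, at one end of the chain, bears an acetyl group and the formal negative charge. N1, in the middle, bears a methyl group and the formal positive charge, and a double bond joins it to N6. N6, at the other end, bears a methyl group as well. None of the three nitrogens carries a hydrogen.

The alkene `CO[C:5](C)=[CH2:4]` has its double bond between C5 and C4. C5 carries a methoxy group and a methyl group and has no hydrogen, and C4 is a methylene end. Both molecules have two different ends, so two pairings of ends can be drawn, and this reaction shows one of them. N6, the end of the azimine with the methyl group, meets C5, the carbon with the methoxy group. N7, the end with the acetyl group, meets C4, the methylene end.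

Two bonds form, N6-C5 and N7-C4. In the same step N6-N1 drops to a single bond, and C5-C4 drops to a single bond. The product contains a new five-membered ring made up of the three nitrogens and the two alkene carbons. It has no formal charges, and C5 is now a stereocentre bearing the methoxy and methyl groups.

Geometries from B3LYP-D3(BJ)/def2-SVP; on them electronic energies in the gas phase, barriers from the separated molecules. This step's numbers are for its exo transition state. Endo and exo go by the alkene's methyl group here, and not by its ether group. This step's barrier is 11.0 kcal/mol at B3LYP-D3(BJ)/def2-SVP and 18.0 kcal/mol at B3LYP-D3(BJ)/def2-TZVP: it moves by +7.0 kcal/mol. Of its class 154 steps are computed alike: for them that move has a median of +6.4 kcal/mol, and eight of ten lie between +4.5 kcal/mol and +7.8 kcal/mol: this step lies inside that span. Add the class's median to a barrier at B3LYP-D3(BJ)/def2-SVP: in eight of ten or more of these steps the sum lay within 1.9 kcal/mol of the barrier at B3LYP-D3(BJ)/def2-TZVP; on a next step of the class allow for as much. Held against this step: the sum, 17.4 kcal/mol, lies 0.6 kcal/mol from the barrier at B3LYP-D3(BJ)/def2-TZVP, 18.0 kcal/mol: inside the allowance.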